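`CC(=O)OC[C@:1]1([O:9]C)[N:4]=[N:8]1`

Notes to self. Start with the one ring carbon, C1: it carries a methoxy group through O9, and a methylene group whose other bond runs to the alcohol-side oxygen of an acetate ester. So the methoxy oxygen sits right on C1, and the ester group stands one carbon away from it. The reaction as drawn, with labels on the reacting atoms: `CC(=O)OC[C@:1]1([O:9]C)[N:4]=[N:8]1>>CC(=O)OC[C:1][O:9]C.[N:4]#[N:8]`. As drawn, from left to right, this step is a loss of dinitrogen from a diazirine to a carbene.

The reactant is a ring with a side chain. The ring is three-membered, one carbon and two nitrogens, with a double bond between the nitrogens. Here those ring atoms are C1, N4 and N8. C1 has four bonds: two into the ring, one to O9, one to the methylene carbon. N4 and N8 carry nothing beyond the ring: each has one bond to C1 and the double bond to its neighbour. No hydrogen sits on any of the three. The drawing shows no formal charge on the reactant or on either product.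

Two bonds break in this step, C1-N4 and C1-N8, and that takes the ring apart. N4-N8 is a double bond in the reactant and a triple bond in the dinitrogen, which leaves as a free molecule with nothing else on it. What is new on the organic side is C1 with just two neighbours, O9 and the methylene carbon, and no nitrogen: this is the carbene centre. The methyl group on O9, the methylene group and the ester group stand in the product as they stand in the reactant.

Electronic energies in the gas phase, barriers from the reactant at its lowest located minimum; both levels on geometries from B3LYP-D3(BJ)/def2-SVP. Between B3LYP-D3(BJ)/def2-SVP and B3LYP-D3(BJ)/def2-TZVP this step's barrier moves by -3.9 kcal/mol: from 26.3 kcal/mol to 22.4 kcal/mol. The class's own record, 53 steps computed alike: a median move of -4.3 kcal/mol, eight of ten from -5.3 kcal/mol to -3.4 kcal/mol: this step lies inside that span. The barrier at B3LYP-D3(BJ)/def2-SVP with the class's median added came within 1.0 kcal/mol of the barrier at B3LYP-D3(BJ)/def2-TZVP in eight of ten or more of these steps: allow for as much on a next step of the class. This step's own sum, 22.0 kcal/mol, misses its barrier at B3LYP-D3(BJ)/def2-TZVP by 0.4 kcal/mol: within the allowance; taken as it is, the barrier at B3LYP-D3(BJ)/def2-SVP misses that at B3LYP-D3(BJ)/def2-TZVP by 3.9 kcal/mol; this step is itself among the 53 steps counted.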